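How high is the barrier to opening this ring, and how far along the path does the transition state sit? Let us take that slowly, and start with a forecaster who faced the same question. That forecaster saw the structures, the bonds that change, the level and the medium. It saw no number of the calculation.

The step as drawn is `O=[C:6]1[CH:2]=[C:1](Cl)[C@@H:8]1c1cccnc1>>O=[C:6]=[CH:2]/[C:1](Cl)=[CH:8]\c1cccnc1`. The step drawn here, read from left to right, is an electrocyclic ring opening of a cyclobutenone to a vinylketene.

Read the left side with care. The reactant is a four-membered ring. C6 carries the carbonyl oxygen, C1 carries the chlorine, and C8 carries the pyridyl ring. C2 and C1 share the ring double bond. Now read across the arrow. C6-C8 breaks. C6-C2 rises to a double bond, and C1-C8 rises to a double bond. C2-C1 drops to a single bond.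

From these structures the forecaster built its estimate. The forecaster reasoned that the developing ketene would be a low-energy unit. It expected the pyridyl ring on C8 to conjugate with the developing double bond and to ease the transition state. The chlorine on C1 should add some further help through its lone pairs. It expected a barrier below that of a plain cyclobutene opening. The forecaster pictured a central transition state. It reasoned that bond breaking would stand midway there. It expected C6-C8 to be stretched beyond a normal single bond and short of separation.

Now to the calculation: the level is ωB97M-V/def2-TZVP//B3LYP-D3(BJ)/def2-SVP in the gas phase and the energies are given in electronic energy with zero-point energy, unless something else is named; a barrier is counted from the reactant at its lowest located minimum. For the ring opening the calculation gives a barrier in electronic energy with zero-point energy above the reactant at its lowest located minimum at ωB97M-V/def2-TZVP//B3LYP-D3(BJ)/def2-SVP in the gas phase that comes to 25.4 kcal/mol. The blind forecast of 28.0 kcal/mol for the barrier in electronic energy with zero-point energy above the reactant at its lowest located minimum at ωB97M-V/def2-TZVP//B3LYP-D3(BJ)/def2-SVP in the gas phase was 2.6 kcal/mol too high. The finished step carries a reaction energy of -3.4 kcal/mol in electronic energy with zero-point energy between the separate, relaxed molecules of the two sides at ωB97M-V/def2-TZVP//B3LYP-D3(BJ)/def2-SVP in the gas phase.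

Next comes the bond that breaks. The optimised structures have C6-C8 at 1.59 Å at the reactant end of the path and C6-C8 at 2.14 Å at the transition state. The forecast of 2.10 Å for C6-C8 was 0.04 Å too short, which counts as a hit.

To read bonds and atoms we need one convention: charges are IAO charges and bond orders are Wiberg bond orders in the IAO basis, at B3LYP-D3(BJ)/def2-SVP. One end of the breaking bond, the carbonyl carbon, shows a charge of 0.38 e on C6 at the reactant end of the path and a charge of 0.42 e on C6 at the transition state. The other end shows a charge of -0.17 e on C8 at the reactant end of the path and a charge of -0.23 e on C8 at the transition state.

How far have the bonds come at the saddle point? C6-C8 has covered 60% of the way to its product bond order. The breaking bond there carries a bond order of 0.37 for C6-C8. Beside it stand a bond order of 1.30 for C6-C2 and a bond order of 1.26 for C1-C8, along with a bond order of 1.42 for C2-C1. Along the path the bonds change in one stage. As to where the saddle point lies on the path, the blind forecast that the transition state would be central does not hold: the transition state is late.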